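In `COC[C:9](/[CH:2]=[N:8]/C)=[CH:7]/[O:1][C:4](C)=O>>COC/[C:9](=[CH:2]/[N:8](C)[C:4](C)=O)[CH:7]=[O:1]`, the reactant carries an acetyl group on O1, and C4, the carbonyl carbon of that group, bears a methyl group and a carbonyl oxygen. The step drawn here, read from left to right, is a 1,5-shift of an acyl group from oxygen to nitrogen. O1 is the single-bonded oxygen of an enol ester, and it stands on C7, a carbon with one hydrogen that is double-bonded to C9. C9 bears a methoxymethyl group and is also bonded to C2, the imine carbon. C2 has one hydrogen and is double-bonded to N8, which carries a methyl group. The atoms O1, C7, C9, C2 and N8 form an open chain that links the oxygen to the nitrogen. The O1-C4 bond breaks and the N8-C4 bond forms. Along the chain, C7-O1 rises to a double bond, C9-C7 drops to a single bond, C2-C9 rises to a double bond and N8-C2 drops to a single bond. In the product, C7 is an aldehyde carbon and N8 is an amide nitrogen bearing the acetyl group. Both barriers are electronic energies in the gas phase, counted from the reactant at its lowest located minimum, on geometries from B3LYP-D3(BJ)/def2-SVP. Between M06-2X/def2-TZVP and ωB97M-V/def2-TZVP this step's barrier moves by -1.1 kcal/mol: from 15.1 kcal/mol to 14.0 kcal/mol. Of its class 146 steps are computed alike: for them that move has a median of -0.9 kcal/mol, and eight of ten lie between -1.8 kcal/mol and -0.5 kcal/mol: this step lies inside that span. What carries over to a next step computed alike is the barrier at M06-2X/def2-TZVP plus the class's median, with an allowance of 0.9 kcal/mol, as an estimate of the barrier at ωB97M-V/def2-TZVP: the sum lay that near in eight of ten or more of the steps counted. This step's own barriers, 15.1 kcal/mol at M06-2X/def2-TZVP and 14.0 kcal/mol at ωB97M-V/def2-TZVP, differ by 1.1 kcal/mol; the class's median added gives a sum of 14.2 kcal/mol, 0.2 kcal/mol away: within the allowance. This step is itself among the 146 steps counted.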